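Notes to self on the carbonyl oxide plus imine step. On seeing the structures, the forecaster thought of a single cyclic event, a group transfer through one ring. It reasoned that the carbon of the carbonyl oxide would be electron-poor and that the terminal oxygen would be electron-rich and basic. The two new bonds should then complement each other, with the carbon expected to take electrons from the imine and the oxygen expected to take a proton-like hydrogen.

What the drawing itself says comes next. The whole step is `C/[CH:6]=[O+:9]/[O-:8].N=[CH2:3]>>[H]/N=[CH:3]\[CH:6](C)[O:9][OH:8]`. For names, partner A is `C/[CH:6]=[O+:9]/[O-:8]`, which bears C6, O8 and O9, and partner B is `[CH2:3]=N`, which bears C3 and H3. C6-C3 forms and O8-H3 forms, while C3-H3 breaks. The reacting atoms C3, H3, O8, O9 and C6 make a ring of five atoms at the transition state. The nitrogen of the imine keeps its double bond to C3, and the product carries a hydroperoxide group on C6.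

On the barrier, the forecaster reasoned that the methyl group on C6 would steady positive character there and should take a bit off the climb. It thought that the bond from the imine carbon to hydrogen would be a strong one and that breaking it should cost real energy. The forecaster judged that the small ring with its in-plane hydrogen transfer would add to the cost. The barrier was therefore expected to sit clearly above those of the easy cycloadditions of carbonyl oxides.

On geometry, the forecaster assumed that carbon and oxygen would pull on the hydrogen about equally. The hydrogen should then be found close to midway between C3 and O8. The forecaster pictured the carbon-carbon bond as partly made at that point, and it concluded that the transition state would be central.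

Now the calculation, geometry before energy. The saddle point has 1.38 Å for O8-H3 and 2.14 Å for C6-C3 and 1.27 Å for C3-H3 at the transition state. For reference, the path starts with a C3-H3 distance of 1.11 Å at the reactant end of the path. It finishes with an O8-H3 distance of 0.97 Å at the product end of the path and a C6-C3 distance of 1.52 Å.

A note on definitions for what comes next: charges are IAO charges and bond orders are Wiberg bond orders in the IAO basis, at B3LYP-D3(BJ)/def2-SVP. By these bond orders, O8-H3 stands at 39% of its change in bond order at the transition state, C6-C3 stands at 37% of its change in bond order and C3-H3 stands at 40% of its change in bond order. The calculation also finds that at the transition state, O8-H3, C6-C3 and C3-H3 are about equally far along, with a synchronicity of 0.98 at the transition state. As for the shape of the path, along the path the bonds change in one stage. Averaged, the three forming and breaking bonds have made 38% of their change in bond order on average at the transition state.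

How much charge passes between the two molecules? The calculation finds that partner A has taken up 0.06 e of charge at the transition state. On the frontier orbitals, the gap from the HOMO of partner B to the LUMO of partner A at B3LYP-D3(BJ)/def2-SVP, 5.2 eV, is smaller than the gap from the HOMO of partner A to the LUMO of partner B at B3LYP-D3(BJ)/def2-SVP, 5.8 eV. On the moving hydrogen the calculation puts a charge of 0.10 e on H3 at the reactant end of the path and a charge of 0.20 e on H3 at the transition state.

Energy convention, so I do not mix things up later: what follows is electronic energy at ωB97M-V/def2-TZVP on geometries from B3LYP-D3(BJ)/def2-SVP in the gas phase wherever nothing else is named, with each barrier counted from the separated molecules. The calculation gives a barrier of 13.9 kcal/mol in electronic energy above the separated molecules at ωB97M-V/def2-TZVP//B3LYP-D3(BJ)/def2-SVP in the gas phase. To see how the number depends on the method, on this one geometry the barrier in electronic energy above the separated molecules in the gas phase comes to 9.6 kcal/mol at B3LYP-D3(BJ)/def2-SVP, 14.4 kcal/mol at M06-2X/def2-TZVP and 13.9 kcal/mol at ωB97M-V/def2-TZVP.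

Verdicts, item by item. On the height of the climb, the blind forecast of 18.0 kcal/mol for the barrier in electronic energy above the separated molecules at ωB97M-V/def2-TZVP//B3LYP-D3(BJ)/def2-SVP in the gas phase came out 4.1 kcal/mol too high. On the new bond to oxygen, the blind forecast of 1.28 Å for O8-H3 at the transition state came out 0.10 Å too short, which counts as a hit. On the bond being given up at carbon, the forecast of 1.32 Å for C3-H3 came out 0.05 Å too long, which counts as a hit. On where the saddle point lies along the path, the blind forecast that the transition state would be central does not hold: the transition state is early.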